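Study notes, one step, read off the structures. Start at the reactant end, where every bond stands as drawn on the left of this reaction: `C[CH2:1][C:6](=O)/[CH:3]=[N:4]/O>>C[CH2:1][N:4](O)[CH:3]=[C:6]=O`.

On the left, C6 is a ketone carbon. It carries a doubly bonded oxygen, the ethyl group through its methylene carbon C1, and C3. C3 bears one hydrogen and is double bonded to N4, and N4 carries a hydroxyl group. C1 and N4 share no bond in this structure.

On the right, the ethyl group is bonded through C1 to N4. N4 keeps its hydroxyl group, and C6 keeps its oxygen. Reading the two sides against each other: C1-C6 breaks and C1-N4 forms, so the ethyl group moves from carbon to nitrogen. C6-C3 rises to a double bond, and C3-N4 drops to a single bond. That makes one bond formed, one broken and two changing order. At the transition state the reacting atoms C1, C6, C3 and N4 form a ring of four atoms.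

Conventions for these notes: the level is B3LYP-D3(BJ)/def2-SVP in the gas phase and the energies are given in electronic energy, unless something else is named; a barrier is counted from the minimum at the reactant end of the path. Charges are IAO charges and bond orders are Wiberg bond orders in the IAO basis.

On the way up, the atom to look at is C1, with its two partners C6 and N4. At 23% of the stretch of the path in which the bonds change the electronic energy at B3LYP-D3(BJ)/def2-SVP in the gas phase is 62.2 kcal/mol above the minimum at the reactant end of the path, with C1-N4 at 2.28 Å (bond order 0.04), C1-C6 at 1.97 Å (0.76).

Where does the transition state lie? The transition state comes at 50% of the stretch of the path in which the bonds change.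

How high does it stand? Here the calculation finds a barrier in electronic energy above the minimum at the reactant end of the path at B3LYP-D3(BJ)/def2-SVP in the gas phase that comes to 88.1 kcal/mol. Beside it stands a barrier in electronic energy above the minimum at the reactant end of the path at ωB97M-V/def2-TZVP//B3LYP-D3(BJ)/def2-SVP in the gas phase that comes to 95.0 kcal/mol.

How far have the bond changes come at that saddle point, taken over all of them? Judged by how far the bond changes have come at the transition state, 57% on average (under 40% early, over 60% late), the transition state is central; the per cent of the stretch says where it lies on the way, which is another measure. Along the path the bonds change in one stage.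

On the far side of the saddle point, C1 is the atom to look at once again, between C6 and N4. At 73% of the stretch of the path in which the bonds change the electronic energy at B3LYP-D3(BJ)/def2-SVP in the gas phase is 75.9 kcal/mol above the minimum at the reactant end of the path, with C1-N4 at 1.99 Å (bond order 0.75), C1-C6 at 2.47 Å (0.06). At 73% of that stretch the path is not yet at its end: the energy there lies 48.8 kcal/mol above the minimum at the product end of the path. For the whole step the calculation finds a reaction energy of 27.1 kcal/mol in electronic energy between the minima at the two ends of the path at B3LYP-D3(BJ)/def2-SVP in the gas phase.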